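Start from the drawing: `[BH3-:1][NH3+:5].C[C:2](C)=[N:4]c1cc(F)cc(F)c1>>[BH2:1][NH2:5].C[CH:2](C)[NH:4]c1cc(F)cc(F)c1`. On the left, B1 and N5 are bonded, B1 carries H1 and N5 carries H5. C2 carries two methyl groups and is double-bonded to N4. N4 carries a phenyl ring with two fluorine atoms on it. On the right, the former H1 sits on C2 and the former H5 sits on N4. So H5-N4 and H1-C2 form, H5-N5 and B1-H1 break, and C2-N4 drops to a single bond.

As drawn, from left to right, this step is a transfer of two hydrogens from an amine borane to an imine.

The forecaster reasoned that H1 would be hydridic and that C2 would be the electrophilic end of the double bond. It reasoned that H5 would be acidic and that N4 would be the basic end. The forecaster expected the fluorines to make C2 somewhat more electrophilic and N4 a weaker base, and it judged that the two effects would largely cancel. The forecaster expected the two methyl groups on C2 to push the barrier up. The forecaster reasoned that losing two hydrogens from the amine borane would cost energy and that saturating the carbon-nitrogen double bond would return more. It expected the lost conjugation with the ring to trim that gain. The net should be downhill.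

What follows is electronic energy at ωB97M-V/def2-TZVP on geometries from B3LYP-D3(BJ)/def2-SVP in the gas phase wherever nothing else is named, with each barrier counted from the separated molecules. The calculation finds a 12.7 kcal/mol barrier in electronic energy above the separated molecules at ωB97M-V/def2-TZVP//B3LYP-D3(BJ)/def2-SVP in the gas phase. On that climb, the blind forecast of 27.0 kcal/mol for the barrier in electronic energy above the separated molecules at ωB97M-V/def2-TZVP//B3LYP-D3(BJ)/def2-SVP in the gas phase lies 14.3 kcal/mol over the calculated value.

Now the other kinds of energy. Zero-point energy is the vibrational energy that a molecule keeps even at absolute zero. Next comes an 11.8 kcal/mol barrier in electronic energy with zero-point energy above the separated molecules at ωB97M-V/def2-TZVP//B3LYP-D3(BJ)/def2-SVP in the gas phase. Enthalpy brings a 10.6 kcal/mol barrier in enthalpy above the separated molecules at ωB97M-V/def2-TZVP//B3LYP-D3(BJ)/def2-SVP in the gas phase. Free energy then shows a 24.4 kcal/mol barrier in free energy (harmonic, 1 atm) above the separated molecules at ωB97M-V/def2-TZVP//B3LYP-D3(BJ)/def2-SVP in the gas phase. The Grimme treatment of low modes has a 24.4 kcal/mol barrier in free energy (low modes after Grimme, 1 atm) above the separated molecules at ωB97M-V/def2-TZVP//B3LYP-D3(BJ)/def2-SVP in the gas phase. Switching the standard state gives a 22.5 kcal/mol barrier in free energy (harmonic, 1 M) above the separated molecules at ωB97M-V/def2-TZVP//B3LYP-D3(BJ)/def2-SVP in the gas phase. With both changes in place, the figure is a 22.5 kcal/mol barrier in free energy (low modes after Grimme, 1 M) above the separated molecules at ωB97M-V/def2-TZVP//B3LYP-D3(BJ)/def2-SVP in the gas phase.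

Now the starting point of the count. The two partners also form a complex, and from that minimum the climb is a 23.6 kcal/mol barrier in electronic energy above the complex of the two partners at ωB97M-V/def2-TZVP//B3LYP-D3(BJ)/def2-SVP in the gas phase. Free energy from the same complex shows a 24.4 kcal/mol barrier in free energy (harmonic, 1 M) above the complex of the two partners at ωB97M-V/def2-TZVP//B3LYP-D3(BJ)/def2-SVP in the gas phase.

Last, where the step leads. The path ends with a reaction energy in electronic energy between the minima at the two ends of the path at ωB97M-V/def2-TZVP//B3LYP-D3(BJ)/def2-SVP in the gas phase that comes to -22.5 kcal/mol. The path also has a reaction energy in electronic energy between the minima at the two ends of the path at B3LYP-D3(BJ)/def2-SVP in the gas phase that comes to -21.8 kcal/mol. The molecules show a reaction energy in electronic energy between the separate, relaxed molecules of the two sides at ωB97M-V/def2-TZVP//B3LYP-D3(BJ)/def2-SVP in the gas phase that comes to -29.2 kcal/mol. The blind forecast of -11.0 kcal/mol for the reaction energy in electronic energy between the separate, relaxed molecules of the two sides at ωB97M-V/def2-TZVP//B3LYP-D3(BJ)/def2-SVP in the gas phase lies 18.2 kcal/mol over the calculated value.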